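Question: which bonds must be made and broken, between which labelled atoms, in `F[C:8](=[CH2:1])[CH:6]=[O:3].C1[CH:7]=[CH:5]1>>F[C:8]1=[CH:6][O:3][C@H:5]2C[C@H:7]2[CH2:1]1`, and what does each side of this step hold?

As drawn, from left to right, this step is a hetero-Diels-Alder reaction of a heterodiene with an alkene.

C1-C7 and O3-C5 are the two bonds to be made. As drawn, no pair of bonded atoms comes apart; the old bonds change only in order. C1-C8 drops to a single bond, C6-O3 drops to a single bond and C7-C5 drops to a single bond, while C8-C6 rises to a double bond. The left side holds two molecules. One is the heterodiene `[CH2:1]=[C:8](F)[CH:6]=[O:3]`, a chain of C1, C8, C6 and O3 with fluorine on C8, where C1 is a methylene end and C6 and O3 form an aldehyde group. The other is the alkene `[CH:5]1=[CH:7]C1`, whose double bond C7-C5 lies in a three-membered ring. The right side holds one bicyclic molecule, `F[C:8]1=[CH:6][O:3][C@H:5]2C[C@H:7]2[CH2:1]1`. Its new six-membered ring runs through O3, C5, C7, C1, C8 and C6, and it shares C7-C5 with the three-membered ring.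

In this class two molecules become one; for both reaction energies the reactant side's energy is taken off the product side's: a difference between the separate, relaxed molecules of the two sides; the geometries, the harmonic frequencies and the energies all come from one level, B3LYP-D3(BJ)/def2-SVP in the gas phase; 298.15 K, every species an ideal gas at 1 atm. This step's reaction energy is -55.6 kcal/mol in electronic energy and -36.5 kcal/mol in free energy: a correction of +19.1 kcal/mol. By itself the entropy term is +14.5 kcal/mol: of two molecules' translation and rotation only one molecule's is left in the product; the remaining +4.6 kcal/mol of the correction comes from zero-point energy and thermal enthalpy. Over 22,021 computed steps of every class in which two molecules become one (up to 28 non-hydrogen atoms), the middle one of the corrections is +18.1 kcal/mol; four in five stay between +16.1 kcal/mol and +19.7 kcal/mol; so a step of no known class is estimated by its electronic reaction energy plus 18.1 kcal/mol, with 2.0 kcal/mol as the margin. That count is mostly of cycloadditions, though, and a whole class of any kind can lie outside its margin, often at about 15 kcal/mol. For the 174 steps counted in this class alone the correction has a median of +19.1 kcal/mol and spans +18.3 kcal/mol to +19.8 kcal/mol in four cases of five; the step told here stands inside that range. The finer rule puts the reaction energy in free energy of a further step of the class at its electronic reaction energy plus 19.1 kcal/mol, margin 0.8 kcal/mol, that range's farthest reach from its median; what the margin covers is the correction's spread, not the error of a reaction energy. This step by the coarser rule: -37.5 kcal/mol, against -36.5 kcal/mol from the calculation, a gap of 1.0 kcal/mol, inside that rule's margin of 2.0 kcal/mol. The class's rule on this step: -55.6 kcal/mol plus 19.1 kcal/mol gives -36.5 kcal/mol, which is the computed value to the tenth; of the two the class's rule lands nearer.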